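`CC(C)/[CH:9]=[S+:7]/[O-:5].C/[CH:6]=[CH:4]/C>>CC(C)[C@@H:9]1[S:7][O:5][C@@H:4](C)[C@@H:6]1C`

`CC(C)/[CH:9]=[S+:7]/[O-:5].C/[CH:6]=[CH:4]/c1ccoc1>>CC(C)[C@H:9]1[S:7][O:5][C@H:4](c2ccoc2)[C@H:6]1C`

Taken from left to right as drawn, the one reaction is a 1,3-dipolar cycloaddition of a sulfine (a thiocarbonyl oxide) to an alkene and so is the other.

One group separates the two reactions: the methyl member has a methyl group on C4 of its alkene, and the 3-furyl member has a 3-furyl group on that carbon. On the left-hand side of each stands the same sulfine, with an isopropyl group on C9, a double bond from C9 to S7, and O5 bonded to S7. S7 is drawn with a positive charge and O5 with a negative one. Beside the sulfine stands the alkene, with its double bond between C6 and C4 and a methyl group on C6. On the right-hand side of each stands one uncharged molecule, a saturated five-membered ring that runs C9, S7, O5, C4, C6. This ring has two bonds that the left-hand side lacks: C9-C6 forms, and O5-C4 forms. C9-S7 drops to a single bond, and C6-C4 drops to a single bond. The changed group stands directly on an atom whose bonds change. On the left-hand side its carrier C4 is an alkene carbon, and on the right-hand side C4 is the ring carbon bonded to O5 and C6.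

For both members the reaction energy is taken between the separate, relaxed molecules of the two sides, right-hand side less left-hand side; reactants and products keep the structures optimised at B3LYP-D3(BJ)/def2-SVP, at whichever level their energy is computed; the four reaction energies are electronic energies, computed for the gas phase; two reaction energies within 1.0 kcal/mol of each other are too close to call; otherwise the more negative one is named as the lower.

The reaction energies at B3LYP/def2-SVP are -33.5 kcal/mol (the methyl member) and -29.1 kcal/mol (the 3-furyl member): a difference of 4.4 kcal/mol, and the methyl member lies lower.

For the reaction energy at B3LYP-D3(BJ)/def2-SVP the calculation returns -43.7 kcal/mol for the methyl member and -40.6 kcal/mol for the 3-furyl member; the two differ by 3.1 kcal/mol, with the methyl member the lower.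

On paper, the 3-furyl member's reaction forwards and the methyl member's backwards add up to an exchange, whose energy is the 3-furyl member's reaction energy less the methyl member's.

Between B3LYP/def2-SVP and B3LYP-D3(BJ)/def2-SVP the shifts in reaction energy are -10.2 kcal/mol for the methyl member, -11.5 kcal/mol for the 3-furyl member; the difference between the two changes by 1.3 kcal/mol, from +4.4 kcal/mol to +3.1 kcal/mol.

In this class, where 480 pairs of 376 reactions are counted, this change of level shifts a reaction energy by 9.4 kcal/mol and the difference within a pair by 0.5 kcal/mol, median sizes; in eight pairs out of ten the difference changes by at most 1.2 kcal/mol; for the 372 pairs that can be ranked at B3LYP/def2-SVP, the ranking at B3LYP-D3(BJ)/def2-SVP is the same in 347, reversed in none and too close to call in 25; this pair is part of that count.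

For one more pair from the class, the difference at B3LYP/def2-SVP serves as the estimate at B3LYP-D3(BJ)/def2-SVP, to within 1.2 kcal/mol eight times out of ten; the lower member stays the lower in 347 of 372 pairs that can be ranked; for a single reaction energy the median shift is 9.4 kcal/mol, two times the difference's 0.5 kcal/mol or more; the 1.2 kcal/mol reflects how the differences scatter, not how accurate either level is.

In this pair the difference changes by 1.3 kcal/mol, outside the rule's 1.2 kcal/mol; at B3LYP/def2-SVP as at B3LYP-D3(BJ)/def2-SVP, the lower reaction energy belongs to the methyl member.

How often such an estimate holds was counted on some computed cases of the class; for further cases it may hold less often.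

Oxidised sulfur needs a larger basis than def2-SVP. With the geometries unchanged, a better level, ωB97M-V/def2-TZVP, gives reaction energies of -35.7 kcal/mol for the methyl member and -33.6 kcal/mol for the 3-furyl member.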